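Notes to self on this step, starting from what the forecaster had in front of it: the structures, the bonds that change, the level, the medium and the question asked. It saw no number from the calculation, so it had no energy, no length and no charge to work from.

The step as drawn: `CC(=O)/[CH:2]=[N+:8](\C)[CH2-:3].CC(=O)[C:1]#[CH:4]>>CC(=O)[C@@H:2]1[N:8](C)[CH2:3][C:1](C(C)=O)=[CH:4]1`

As drawn, from left to right, this step is a 1,3-dipolar cycloaddition of an azomethine ylide to an alkyne.

Partner A is `[CH2-:3]/[N+:8](C)=[CH:2]/C(C)=O`, which bears C2, C3 and N8, and partner B is `[CH:4]#[C:1]C(C)=O`, which bears C1 and C4.

Reading the drawing before anything else: N8 carries a methyl group and is bonded to both C2 and C3. C2 bears an acetyl group and one hydrogen. C3 is a bare methylene end with the negative formal charge, and N8 has the positive one. In partner B, C1 and C4 are joined by a triple bond. C1 carries the other acetyl group, and C4 is the terminal carbon with its hydrogen. C2-C4 and C3-C1 form, so a five-membered ring closes through N8, C2, C4, C1 and C3. In the product, C1 and C4 are joined by a double bond, C2-N8 has dropped from a double to a single bond, and N8 is neutral, bonded to C2, C3 and its methyl group.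

Now the forecast, kept short. The forecaster reasoned that the acetyl group on C2 would make partner A a somewhat less reactive dipole. It reasoned that the bare methylene C3 would be the most nucleophilic end of that dipole. The forecaster judged that C4 would be the most electrophilic site of partner B and that C1 would be a weaker one. It concluded that pairing C3 with C1 and C2 with C4 would be a mismatch. The forecaster expected C3-C1 to be somewhat more advanced than C2-C4 at the transition state. That lead should be modest because C4 should be the better acceptor. The forecaster expected two activated partners and a strongly exothermic ring closure to keep the barrier down. It expected the acetyl group on C2 and the mismatch to push the barrier up a little. The forecaster concluded that the transition state would be early.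

Then the calculation, item by item, energies opening the account. Unless the sentence names something else, read every energy as electronic energy at ωB97M-V/def2-TZVP on geometries from B3LYP-D3(BJ)/def2-SVP in the gas phase and every barrier as measured from the separated molecules. The path has a single stage. The closure of the ring comes with a reaction energy that comes to -80.3 kcal/mol between the separate, relaxed molecules of the two sides, in electronic energy at ωB97M-V/def2-TZVP//B3LYP-D3(BJ)/def2-SVP in the gas phase.

How high is the saddle point? It comes with a 3.8 kcal/mol barrier above the complex of the two partners, in electronic energy at ωB97M-V/def2-TZVP//B3LYP-D3(BJ)/def2-SVP in the gas phase. The same saddle point also carries a -1.9 kcal/mol barrier above the separated molecules, in electronic energy at ωB97M-V/def2-TZVP//B3LYP-D3(BJ)/def2-SVP in the gas phase. The blind forecast of 9.0 kcal/mol for the barrier in electronic energy above the separated molecules at ωB97M-V/def2-TZVP//B3LYP-D3(BJ)/def2-SVP in the gas phase was 10.9 kcal/mol too high. The minus sign means that the saddle point lies below the separated molecules, which first bind to a complex 5.7 kcal/mol below them.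

On to the geometry of that saddle point. The optimised structure has a C2-C4 distance of 2.29 Å at the transition state. The forecast of 2.32 Å for C2-C4 was 0.03 Å too long, which counts as a hit. The other forming bond stands at a C3-C1 distance of 2.48 Å. The forecast of 2.22 Å for C3-C1 was 0.26 Å too short. For scale, the ring at the end of the path has a C2-C4 distance of 1.51 Å at the product end of the path and a C3-C1 distance of 1.52 Å.

Which way does charge move between the partners? Start with the orbitals: partner A has the HOMO of partner A at -5.2 eV at B3LYP-D3(BJ)/def2-SVP and the LUMO of partner A at -1.5 eV at B3LYP-D3(BJ)/def2-SVP. Partner B has the HOMO of partner B at -7.4 eV at B3LYP-D3(BJ)/def2-SVP and the LUMO of partner B at -1.8 eV at B3LYP-D3(BJ)/def2-SVP. The gap from the HOMO of partner B to the LUMO of partner A at B3LYP-D3(BJ)/def2-SVP, 5.9 eV, is larger than the gap from the HOMO of partner A to the LUMO of partner B at B3LYP-D3(BJ)/def2-SVP, 3.4 eV. By bond order is meant the Wiberg bond order in the IAO basis, by charge the IAO charge, at B3LYP-D3(BJ)/def2-SVP. On that scheme, partner A has given up 0.22 e of charge at the transition state, and partner B has taken up 0.22 e of charge at the transition state.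

What does reaching this shape cost, and what comes back? The electronic distortion energy of partner A at B3LYP-D3(BJ)/def2-SVP in the gas phase, 6.3 kcal/mol, and that of partner B, 6.4 kcal/mol, are about the same. Against that bill stands an electronic interaction energy of -17.6 kcal/mol between the two distorted partners at the transition state at B3LYP-D3(BJ)/def2-SVP in the gas phase.

Last question: how far have the bonds come? The saddle point has a bond order of 0.29 for C2-C4 at the transition state and a bond order of 0.18 for C3-C1. Beside them stand a bond order of 2.52 for C4-C1 and a bond order of 1.45 for C3-N8. As progress, C2-C4 has covered 25% of the way to its product bond order, and C3-C1 has covered 16% of the way to its product bond order. The blind forecast that C3-C1 would be the more advanced bond does not hold: C2-C4 is ahead. The two forming bonds have made 20% of their change in bond order on average. The blind forecast that the transition state would be early holds: the transition state is early.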